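Note to self on this boryl shift. The forecaster could see the drawn structures, the bonds that change, the level and the medium, and it could see no number from the calculation. The step as drawn: `CC[B:8](CC)[C@H:4]1[CH:2]=[CH:6][C:9](CC#N)=[CH:5]1>>CC[B:8](CC)[C@@H:2]1[CH:4]=[CH:5][C:9](CC#N)=[CH:6]1`.

The step drawn here, read from left to right, is a [1,5]-sigmatropic shift of a boryl group around a cyclopentadiene ring.

The two sides of this step are mirror images of one molecule, which a drawing without stereo marks does not show: the step is degenerate.

Reading the drawing: the ring of the reactant has five carbons. B8 carries two ethyl groups and stands on C4, and C2 is a ring neighbour of C4. The cyanomethyl group stands on C9. B8-C2 forms and B8-C4 breaks. In the drawn structures C4-C5 and C6-C9 each rise to a double bond, while C2-C6 and C9-C5 each drop to a single bond.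

From these structures alone, what would the saddle point look like? The forecaster reasoned that reactant and product are essentially the same molecule, so the transition state should sit symmetrically between the two bonds. It expected a central position along the path. The forecaster argued that the vacant orbital on boron could accept density from the diene as one bond stretches and the other forms. It pictured boron above the edge between C2 and C4, partly bonded to both carbons. The forecaster judged this interaction strongly stabilising, so the shift should come easily. The two ethyl groups were expected to leave the vacant orbital free. The cyanomethyl group should perturb the diene only slightly, since the forecaster thought it remote from the migration terminus. It expected the forming and breaking bonds to be equal at the transition state, and it pictured each stretched beyond a normal single bond. The forecaster guessed a figure for that length and another for the barrier.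

Now the calculation, distances to begin with. It has B8-C4 at 1.62 Å at the reactant end of the path and B8-C2 at 1.62 Å at the product end of the path. The saddle point shows B8-C2 at 1.79 Å at the transition state. The forecast of 1.90 Å for B8-C2 turned out 0.11 Å too long, which counts as a hit. The bond to the old ring carbon stands at B8-C4 at 1.80 Å. The forecast of 1.90 Å for B8-C4 turned out 0.10 Å too long, which counts as a hit.

On to the electronic side of the same structure. Bond orders are Wiberg bond orders in the IAO basis and charges are IAO charges, at B3LYP-D3(BJ)/def2-SVP. The two bonds to boron carry a B8-C2 bond order of 0.52 at the transition state and a B8-C4 bond order of 0.52. Beside the two migration carbons the ring has a C4-C5 bond order of 1.30 and a C2-C6 bond order of 1.30. At C9 the computed values are a C6-C9 bond order of 1.41 and a C9-C5 bond order of 1.42.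

How far have the bonds to boron come? B8-C2 has covered 54% of the way to its product bond order, and B8-C4 has covered 47% of the way to its product bond order. The two forming and breaking bonds have made 50% of their change in bond order on average. The blind forecast that the transition state would be central holds: this is a central transition state.

Energies are the last question. What follows is electronic energy at ωB97M-V/def2-TZVP on geometries from B3LYP-D3(BJ)/def2-SVP in the gas phase, with each barrier counted from the reactant at its lowest located minimum, wherever nothing else is named. Across the whole step the calculation reports a reaction energy that comes to 0.0 kcal/mol in electronic energy between the reactant and the product, each at its lowest located minimum at ωB97M-V/def2-TZVP//B3LYP-D3(BJ)/def2-SVP in the gas phase. For the height of the step it has a 4.4 kcal/mol barrier in electronic energy above the reactant at its lowest located minimum at ωB97M-V/def2-TZVP//B3LYP-D3(BJ)/def2-SVP in the gas phase. The blind forecast of 9.0 kcal/mol for the barrier in electronic energy above the reactant at its lowest located minimum at ωB97M-V/def2-TZVP//B3LYP-D3(BJ)/def2-SVP in the gas phase turned out 4.6 kcal/mol too high.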